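What sits at the reacting atoms can be read off the drawing: `C[Si](C)(C)C[C:9](=[CH2:8])[CH2:5][N:4]=[N+:2]=[N-:1]>>C[Si](C)(C)C[C:9]([CH2:8][N:1]=[N+:2]=[N-:4])=[CH2:5]`. On the left, C9 carries a trimethylsilylmethyl group and stands between two methylene carbons, C5 and C8. C5 bears the azide group through N4, and C8 is the terminal end of the double bond C9-C8. The azide chain runs N4, N2, N1, with a formal positive charge on N2 and a formal negative charge on N1.

The step drawn here, read from left to right, is a [3,3]-sigmatropic shift of an allylic azide (Winstein rearrangement). The molecules on the two sides of this step are the same, though atoms have changed places: the step is degenerate.

Which bonds change, and between which atoms? The new bond N1-C8 forms between the terminal azide nitrogen and the methylene end of the double bond. N4-C5 breaks. In the carbon chain, C5-C9 rises to a double bond and C9-C8 drops to a single bond.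

What is new in the product? C8 now bears the azide group through N1, C5 is now the terminal end of the double bond, and the formal negative charge stands on N4, now the terminal nitrogen.

In the steps of this class one molecule passes through the saddle point; either barrier is a height above the reactant at its lowest located minimum; energies, harmonic frequencies and geometries are from B3LYP-D3(BJ)/def2-SVP, gas phase. To the electronic barrier is added the change in zero-point energy, the energy that a molecule's vibrations keep even at absolute zero. The correction of -1.1 kcal/mol carries this step's electronic barrier, 24.8 kcal/mol, to the barrier with zero-point energy, 23.7 kcal/mol. Over 141 counted steps of the class: a median correction of -1.3 kcal/mol, -1.6 kcal/mol to -1.1 kcal/mol for four in five; this step's correction lies at the upper end of that range. Once 1.3 kcal/mol was taken off, the electronic barrier came within the margin, 0.3 kcal/mol, of the barrier with zero-point energy in at least four of five counted steps; estimate a further step likewise. 24.8 kcal/mol less 1.3 kcal/mol leaves 23.5 kcal/mol; computed: 23.7 kcal/mol; the gap, 0.2 kcal/mol, lies inside the margin.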